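Which bonds have to be made and broken in `COC(OC)[C@H:6]1[CH:5]=[N:1][CH2:7]1>>COC(OC)/[CH:6]=[CH:5]\[N:1]=[CH2:7]`? C6-C7 breaks, and it is the one link between two atoms that disappears outright. No new link appears between atoms that were apart. The other three changes fall on links that survive: C6-C5 rises to a double bond, N1-C7 rises to a double bond, and C5-N1 drops to a single bond.

What does the starting structure offer? The reactant `COC(OC)[C@H:6]1[CH:5]=[N:1][CH2:7]1` is a four-membered ring made of N1, C5, C6 and C7. C5 and N1 share the one double bond of the ring. C7 is a methylene carbon bonded to N1 and to C6. C6 bears one hydrogen and a dimethoxymethyl group, and it is the stereocentre of the molecule as drawn.

Where do these atoms end up? The product `[CH2:7]=[N:1]/[CH:5]=[CH:6]\C(OC)OC` is an open chain with the same four atoms in the order C6, C5, N1, C7. C7 is now a methylene end with a double bond to N1. The nitrogen stands inside the chain, between the two double bonds. C6 has stopped being a stereocentre: it is a carbon of a double bond, with one hydrogen and the dimethoxymethyl group. As drawn, that group and N1 stand on the same side of the double bond between C6 and C5.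

How do the electrons get from one structure to the other? Two pairs are enough for the bookkeeping. The pair between C6 and C7 passes to the region between C6 and C5, and the second pair between C5 and N1 passes to the region between N1 and C7. These two shifts touch all four ring atoms of the reactant and nothing outside them. The two methoxy groups and the carbon that bears them keep all their bonds.

What separates the two ends of the path? The calculation locates one saddle point between them, with a minimum at each end. How high is that saddle point?

No structure was relaxed in a solvent: each number there rests on single points at the gas-phase geometries and is set against the gas phase; energies are electronic, at B3LYP-D3(BJ)/def2-SVP, the barrier counted from the minimum at the reactant end of the path; 0.5 kcal/mol or less counts as about the same. The calculation assigns the ring opening a barrier of 37.0 kcal/mol in the gas phase.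

In acetonitrile the conductor-like model raises the barrier by 0.5 kcal/mol and SMD raises it by 1.2 kcal/mol: the first counts as about the same as in the gas phase. In toluene the conductor-like model raises the barrier by 0.3 kcal/mol and SMD raises it by 0.8 kcal/mol: the first counts as about the same as in the gas phase. In the conductor-like model the barrier comes out about the same in acetonitrile and in toluene: 0.2 kcal/mol apart.

By charge is meant the IAO charge. The labelled atoms are N1, C5, C6 and C7, the ring atoms of the reactant as drawn; at them C6-C7 breaks, C6-C5 and N1-C7 rise to double bonds, and C5-N1 drops to a single bond. Signs aside, the labelled atoms bear about as much charge at the transition state as at the reactant end of the path. Of every 100 steps computed alike whose labelled atoms bear about as much charge, signs aside, at the transition state, acetonitrile in the conductor-like model lowers the barrier in 48, leaves it about the same in 35 and raises it in 17: this step is one of the 35 with about the same barrier; in SMD acetonitrile raises this step's barrier.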